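`C[N:1]=[N+:8]=[N-:6].C[C:7](C)=[CH:2]C1CCC1>>C[N:1]1[N:8]=[N:6][C@H:2](C2CCC2)[C:7]1(C)C`

`C[N:1]=[N+:8]=[N-:6].CC(C)O[CH:2]=[C:7](C)C>>CC(C)O[C@@H:2]1[N:6]=[N:8][N:1](C)[C:7]1(C)C`

As drawn, from left to right, either reaction is a 1,3-dipolar cycloaddition of an azide to an alkene.

Both the cyclobutyl member and the isopropoxy member start from the same azide, methyl azide, and from an alkene with the same core. In the azide, the methyl group stands on N1, N8 is the middle nitrogen and N6 is the end nitrogen. In the alkene, C7 carries two methyl groups and is double-bonded to C2, which carries one hydrogen and one further group. The bond changes are the same in both reactions. Two new bonds form: N1-C7 and N6-C2. C7-C2 drops to a single bond, and so does N1-N8. No bond breaks outright, and nothing leaves. The one change between the members is the further group on C2. In the cyclobutyl member it is a four-membered carbon ring, joined through one ring carbon. In the isopropoxy member it is an isopropyl group joined through oxygen, so oxygen stands on C2. Either way the group stands directly on an atom that takes a new bond. Each product is a five-membered ring of N1, N8, N6, C2 and C7, drawn with a double bond between N8 and N6, the methyl on N1, two methyls on C7 and the changed group on C2.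

One set of geometries, from B3LYP-D3(BJ)/def2-SVP, serves both levels; at 1.0 kcal/mol or less a gap counts as too close to call; for either member a barrier is the height above the separated molecules; every barrier below is an electronic energy in the gas phase. The cyclobutyl member comes to a barrier of 14.1 kcal/mol at B3LYP-D3(BJ)/def2-SVP, the isopropoxy member to one of 15.6 kcal/mol: the two lie 1.5 kcal/mol apart, and the cyclobutyl member has the lower barrier. The cyclobutyl member's barrier stands at 20.4 kcal/mol and the isopropoxy member's at 22.4 kcal/mol at ωB97M-V/def2-TZVP: the cyclobutyl member has the lower barrier, by 2.0 kcal/mol. The cyclobutyl member's barrier moves by +6.3 kcal/mol from B3LYP-D3(BJ)/def2-SVP to ωB97M-V/def2-TZVP, the isopropoxy member's by +6.8 kcal/mol; the gap between the two, counted as the isopropoxy member's barrier less the cyclobutyl member's, changes from +1.5 kcal/mol to +2.0 kcal/mol, by 0.5 kcal/mol. Taking the counted pairs of the class together, 648 pairs of 640 reactions, a barrier's move has a median size of 6.3 kcal/mol, a gap's move one of 0.4 kcal/mol, and eight of ten gaps move by no more than 0.8 kcal/mol; the order that is called at B3LYP-D3(BJ)/def2-SVP, in 382 pairs, stands at ωB97M-V/def2-TZVP in 328, is turned round in none and is too close to call in 54; the count takes in this pair too. If a further pair of this class is in question, carry the gap over from B3LYP-D3(BJ)/def2-SVP to ωB97M-V/def2-TZVP unchanged and allow 0.8 kcal/mol, which covers eight cases of ten; against a gap's 0.4 kcal/mol, a barrier's own median move is 6.3 kcal/mol: twice as much or more; what is counted is what the change of level does to a pair's gap, not the error of either level. The gap of this pair moves by 0.5 kcal/mol, which lies within the 0.8 kcal/mol that covers eight cases of ten; the cyclobutyl member has the lower barrier at B3LYP-D3(BJ)/def2-SVP and at ωB97M-V/def2-TZVP alike: the order holds.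

How often such an estimate holds was counted on some computed cases of the class; for further cases it may hold less often.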